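On seeing the four-membered ketone, the forecaster thought of a ring that splits across two bonds at once. I look at the same drawing and commit to what it shows. The reactant is `N#CCC1CC(=O)C1`, a four-membered ring that holds one ketone carbon. With labels it is `N#CC[C@H:4]1[CH2:8][C:6](=O)[CH2:7]1`. I walk the ring: C4, C8, C6, C7, and back to C4. C6 carries the oxygen. C4 carries the cyanomethyl group. C8 and C7 are plain methylenes. The products are `C=CCC#N` and `C=C=O`.

The step drawn here, read from left to right, is a [2+2] cycloreversion of a cyclobutanone to a ketene and an alkene.

I count the changes. C8-C4 breaks. C7-C6 breaks. C8-C6 rises to a double bond in the ketene. C4-C7 rises to a double bond in the alkene. All four ring bonds are touched. The cyano group rides along unchanged as drawn.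

I follow the forecaster through its reasoning. It reasoned that the two breaking bonds should part out of step. It argued that losing C8-C4 would put developing character on C8 and C4. The forecaster thought the carbonyl group would stabilize C8. The forecaster reasoned that C4 would carry its share well as the more substituted ring carbon. Losing C7-C6 would instead put that character on the carbonyl carbon and an unsubstituted methylene, and the forecaster judged that less favorable. The forecaster concluded that C8-C4 should be the longer bond at the transition state. C7-C6 would be stretched yet still clearly bonded. The forecaster pictured a central transition state, with one bond largely broken and the other only partly so. It reasoned that the cost would come from losing two carbon-carbon single bonds before the new pi bonds were in place. From that cost the forecaster inferred a figure for the barrier.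

Now I go to the computed structures, one bond at a time. I begin with a C8-C4 distance of 1.56 Å at the reactant end of the path. I go on to a C8-C4 distance of 2.55 Å at the transition state. The forecast of 2.30 Å for C8-C4 is 0.25 Å shorter than the calculated value.

The opposite ring bond comes next. The calculation starts it at a C7-C6 distance of 1.53 Å at the reactant end of the path. Its value at the saddle point is a C7-C6 distance of 1.75 Å at the transition state. The forecast of 1.95 Å for C7-C6 is 0.20 Å longer than the calculated value. I set the two side by side: C8-C4 at the transition state, 2.55 Å, is longer than C7-C6, 1.75 Å.

Distances are settled. Now the electrons. The charges are IAO charges and the bond orders are of Wiberg's kind, in the IAO basis, at B3LYP-D3(BJ)/def2-SVP. The two breaking bonds carry a bond order of 0.32 for C8-C4 at the transition state and a bond order of 0.61 for C7-C6. The two bonds on their way to double bonds carry a bond order of 1.40 for C8-C6 and a bond order of 1.29 for C4-C7. I turn these into progress. C8-C4 stands at 68% of its change in bond order, and C7-C6 stands at 36% of its change in bond order. On average the two breaking bonds stand at 52% of their change in bond order. On the place of the saddle point along the path, the blind forecast that the transition state would be central holds: the transition state is central. Along the path C8-C4 changes before C7-C6. The path runs in one stage.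

Two ring atoms deserve a look, C8 and C4. From the reactant I carry C8 with a charge of -0.32 e at the reactant end of the path and C4 with a charge of -0.09 e. At the saddle point I find C8 with a charge of -0.40 e at the transition state and C4 with a charge of -0.02 e.

I have kept the climb for the end. Barriers are counted from the minimum at the reactant end of the path; unless something else is named they are given in electronic energy, in the gas phase, at ωB97M-V/def2-TZVP//B3LYP-D3(BJ)/def2-SVP. I note a 23.4 kcal/mol reaction energy in electronic energy between the minima at the two ends of the path at ωB97M-V/def2-TZVP//B3LYP-D3(BJ)/def2-SVP in the gas phase.

Next come the surroundings. Going from the gas phase to a conductor-like polarizable continuum model of acetonitrile at B3LYP-D3(BJ)/def2-SVP, in electronic energy, lowers the barrier, counted from the reactant at its lowest located minimum, by 1.8 kcal/mol. Going from the gas phase to a conductor-like polarizable continuum model of toluene at B3LYP-D3(BJ)/def2-SVP, in electronic energy, moves the barrier, counted from the reactant at its lowest located minimum, by 0.9 kcal/mol, which counts as about the same.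

Last come the methods. The barrier in electronic energy above the minimum at the reactant end of the path in the gas phase, always with the saddle point and the minima on both sides as optimised at B3LYP-D3(BJ)/def2-SVP, comes to 53.5 kcal/mol at B3LYP-D3(BJ)/def2-SVP, 53.4 kcal/mol at B3LYP-D3(BJ)/6-31G(d), 59.4 kcal/mol at PBE0-D3(BJ)/def2-SVP, 59.4 kcal/mol at ωB97X-D/6-311+G(d,p) and 58.6 kcal/mol at ωB97M-V/def2-TZVP. The blind forecast of 57.0 kcal/mol for the barrier in electronic energy above the minimum at the reactant end of the path at ωB97M-V/def2-TZVP//B3LYP-D3(BJ)/def2-SVP in the gas phase lies 1.6 kcal/mol under the calculated value and counts as a hit.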